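`CC/C(C)=C(/[NH2+:9]OC)[O-:8].[OH2:3]`

N9 carries a formal positive charge as drawn. It bears the hydrogen H9, a methoxy group and a carbon atom. That same carbon bears O8, which carries a formal negative charge, and it is joined by a double bond to a carbon with a methyl and an ethyl group. The second partner is a water molecule, and H3 is one of the hydrogens on its oxygen O3. The reaction as drawn is `CC/C(C)=C(/[NH2+:9]OC)[O-:8].[OH2:3]>>CC/C(C)=C(/[NH:9]OC)[OH:8].[OH2:3]`.

As drawn, from left to right, this step is a proton transfer step of an addition of a nitrogen nucleophile to a heterocumulene (the proton moves in the zwitterion over one relay molecule).

Two bonds form, H9-O3 and O8-H3, and two break, H9-N9 and O3-H3. H9 passes from N9 to O3, and H3 passes from O3 to O8. O3 keeps its other hydrogen, and the water on the right is again a water molecule. The methoxy group stays on N9, and the carbon-carbon double bond stands on both sides of the arrow. On the right-hand side N9 and O8 are both neutral.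

Energies and bond orders are needed to follow this along the path. Unless something else is named, an energy here is an electronic energy at B3LYP-D3(BJ)/ma-def2-SVP (with p functions on hydrogen) in a conductor-like polarizable continuum model of water and a barrier is counted from the complex of the two partners; the geometries were optimised in that medium too. The charges are IAO charges and the bond orders are of Wiberg's kind, in the IAO basis.

The atoms to watch are the two travelling hydrogens, H9 and H3. 2% into the stretch of the path in which the bonds change, the electronic energy at B3LYP-D3(BJ)/ma-def2-SVP (with p functions on hydrogen) in a conductor-like polarizable continuum model of water stands at 0.6 kcal/mol above the complex of the two partners; H9-O3 is 1.70 Å long (bond order 0.13), O8-H3 is 1.56 Å long (0.19), H9-N9 is 1.06 Å long (0.75), O3-H3 is 1.01 Å long (0.69).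

Where does the transition state lie? The transition state is reached at 35% of the stretch of the path in which the bonds change, and judged by how far the bond changes have come, the transition state is early.

How high is that transition state? The calculation gives a barrier of 6.0 kcal/mol above the complex of the two partners, in electronic energy at B3LYP-D3(BJ)/ma-def2-SVP (with p functions on hydrogen) in a conductor-like polarizable continuum model of water. A second functional on the same geometries yields a barrier of 6.9 kcal/mol above the complex of the two partners, in electronic energy at ωB97M-V/def2-TZVP//B3LYP-D3(BJ)/ma-def2-SVP (with p functions on hydrogen) in a conductor-like polarizable continuum model of water.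

Which changes have come further at that transition state, those around H3 or those around H9? At the transition state, O8-H3 is further along than H9-O3, and at the transition state, H9-N9 is less advanced than O3-H3.

Do the four bonds change together or one after the other? Along the path H9-O3 and H9-N9 change together, and along the path O8-H3 and O3-H3 change together. Along the path the bonds change in one stage.

At which places in the stretch do the two bonds of H3 reach the middle of their change? O8-H3 reaches half of its change at 33% of the stretch of the path in which the bonds change, and O3-H3 reaches half of its change at 34% of that stretch.

And the two bonds of H9? H9-O3 reaches half of its change at 45% of that stretch, and H9-N9 reaches half of its change at 46% of that stretch.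

Now look again at H9, with N9 and O3 as its two neighbours, and at H3, with O3 and O8 as its two neighbours. 51% into the stretch of the path in which the bonds change, the electronic energy at B3LYP-D3(BJ)/ma-def2-SVP (with p functions on hydrogen) in a conductor-like polarizable continuum model of water stands at 0.2 kcal/mol above the complex of the two partners; H9-O3 is 1.12 Å long (bond order 0.57), O8-H3 is 1.02 Å long (0.64), H9-N9 is 1.43 Å long (0.32), O3-H3 is 1.46 Å long (0.23).

The point at 51% of that stretch is not the path's end: its energy stands 10.5 kcal/mol above the minimum at the product end of the path. The step as a whole has a reaction energy of -10.3 kcal/mol between the minima at the two ends of the path, in electronic energy at B3LYP-D3(BJ)/ma-def2-SVP (with p functions on hydrogen) in a conductor-like polarizable continuum model of water.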